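In `C[C:1](N)=[O:4].[H]/N=[C:8](/C)[CH:9](C)[CH3:6]>>C[CH:9]=[CH2:6].[H]/N=[C:8](/C)[C:1](C)(N)[OH:4]`, the bonds to be made are C8-C1 and H6-O4, and the bonds to be broken are C9-C8 and C6-H6. A class here gathers steps in which the same bonds change; in this step a carbon-carbon bond forms, a hydrogen-oxygen bond forms, a carbon-carbon bond breaks, a carbon-hydrogen bond breaks, a carbon-carbon single bond becomes a double bond and a carbon-oxygen double bond becomes a single bond; its fellow members are steps that start from two molecules, from a public data set, recomputed here. The class takes in which changing bonds share an atom and leaves out all else in a structure; in size the members go up to 10 non-hydrogen atoms.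

Which two molecules meet? One is acetamide, `C[C:1](N)=[O:4]`. Its carbonyl carbon C1 carries a methyl group and an amino group, and O4 is the carbonyl oxygen, joined to C1 by a double bond.

The other is an imine, `[H]/N=[C:8](/C)[CH:9](C)[CH3:6]`, whose nitrogen carries one hydrogen. Its imine carbon C8 bears that nitrogen through a double bond, a methyl group and C9.

What sits at the far end of this molecule? C9 is a methine carbon that bears one hydrogen and two methyl groups. C6 is the carbon of one of these methyl groups, and H6 is one of its three hydrogens.

How are the reacting atoms linked during the step? At the saddle point C8, C1, O4, H6, C6 and C9 form a ring of six atoms. H6 is bonded to C6 on the left of the arrow and to O4 on the right. C9-C6 rises to a double bond, and C1-O4 drops to a single bond.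

What is new in the products? One product is propene, `[CH2:6]=[CH:9]C`, in which C9 bears a methyl group and one hydrogen, and C6 bears two hydrogens. The other is `[H]/N=[C:8](/C)[C:1](C)(N)[OH:4]`, in which C1 now bears C8, a methyl group, an amino group and a hydroxy group made up of O4 and the former H6.

One level throughout, B3LYP-D3(BJ)/def2-SVP, geometries and harmonic frequencies included; 298.15 K, ideal gases at 1 atm each; in this class two molecules meet at the saddle point; each barrier is taken from the separated molecules. Three terms lead from the electronic barrier to the free energy of activation: zero-point energy, thermal enthalpy, and minus the temperature times the entropy, each as a change. This step has an electronic barrier of 84.5 kcal/mol; in free energy it stands at 96.8 kcal/mol: a correction of +12.3 kcal/mol. At the saddle point the two partners travel and tumble as one body; the free motion that is lost shows in the entropy term, +16.0 kcal/mol by itself. 48 steps counted for the class: a median correction of +10.3 kcal/mol, four in five between +8.5 kcal/mol and +12.5 kcal/mol; this step's correction lies inside that range. For a further step of the class: its electronic barrier plus 10.3 kcal/mol, margin 2.2 kcal/mol: enough in at least four of five counted steps. This step's own sum, 94.8 kcal/mol, misses the computed 96.8 kcal/mol by 2.0 kcal/mol: inside the margin. With the geometries unchanged, a better level, ωB97M-V/def2-TZVP, gives this step an electronic barrier of 96.1 kcal/mol.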